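The bonds at stake in `C[O:8][CH:1](O)[NH:9][CH3:4]>>[H]/[N:9]=[CH:1]\O.C[O:8][CH3:4]` are C4-O8, C4-N9 and C1-O8, with C1-N9 as a fourth. Its class: steps of two public data sets, computed anew, in which bonds between the same elements form, break and change their order in the same pattern.

What is the starting molecule? `[CH3:4][NH:9][CH:1](O)[O:8]C` is an open chain built around C1. C1 carries one hydrogen and three other neighbours: a hydroxyl oxygen, O8 and N9. O8 is the oxygen of a methoxy group, so it holds a methyl carbon besides C1. N9 holds one hydrogen and the methyl carbon C4. The drawing shows no ring and no formal charge.

Which bonds change, and between which atoms? C4-N9 breaks and C4-O8 forms. The methyl group at C4 passes from N9 to O8. C1-O8 breaks, and C1-N9 rises to a double bond. One bond forms, two break and one changes its order.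

What stays where it was? The hydroxyl group and the hydrogen on C1 remain on C1. The hydrogen on N9 remains on N9, and the methyl group of the methoxy oxygen remains on O8.

What comes out? One molecule gives two. In `[H]/[N:9]=[CH:1]\O` the new double bond joins C1 and N9; C1 bears its hydrogen and hydroxyl group, and N9 bears its hydrogen. `C[O:8][CH3:4]` is dimethyl ether, in which the new C4-O8 bond gives O8 its second methyl group.

Which atoms take part at the saddle point? In the calculation, the reacting atoms there form a ring of four atoms: C1, O8, C4 and N9.

Counted from the minimum at the reactant end of the path: electronic energies, gas phase, geometries from B3LYP-D3(BJ)/def2-SVP throughout. This step's barrier reads 94.2 kcal/mol at B3LYP/def2-SVP and 93.4 kcal/mol at B3LYP-D3(BJ)/def2-SVP, a move by -0.8 kcal/mol. Among the 143 steps of its class computed alike the median move is -0.3 kcal/mol; between -1.0 kcal/mol and +0.3 kcal/mol lie eight of ten: this step lies inside that span. A small median move, -0.3 kcal/mol: what counts on a next step of this class computed alike is the allowance, 0.7 kcal/mol around the barrier at B3LYP/def2-SVP with the median added: it held in eight of ten or more of these steps. This step's own sum, 93.9 kcal/mol, misses its barrier at B3LYP-D3(BJ)/def2-SVP by 0.5 kcal/mol: within the allowance; with nothing added the two barriers lie 0.8 kcal/mol apart; this step is itself among the 143 steps counted.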